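The reaction `CC/[CH:8]=[N+:3](/C)[O-:1].CS(=O)(=O)[C:7](C)=[CH2:4]>>CC[C@@H:8]1[N:3](C)[O:1][CH2:4][C@:7]1(C)S(C)(=O)=O` places an ethyl group and a hydrogen on C8, which is doubly bonded to N3; N3 carries a methyl group and O1, and the drawing gives N3 a positive and O1 a negative formal charge. On the other partner, C7 carries a methyl group and the methylsulfonyl group, and C4 is a methylene end doubly bonded to C7. The step drawn here, read from left to right, is a 1,3-dipolar cycloaddition of a nitrone to an alkene. C8-C7 forms and O1-C4 forms. In the same step C8-N3 drops to a single bond, and C7-C4 drops to a single bond. The product as drawn holds a five-membered ring.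

From these structures one would expect the sulfonyl group to lower the acceptor orbital of the alkene and to speed the addition. The forecaster reasoned that the new C8-C7 bond would join two substituted centres, and that this would keep the barrier from being low. The forecaster argued that exchanging two pi bonds for two sigma bonds would release energy, and that the substituted carbon C7 beside C8 would give some of it back.

The setting, unless another is named: electronic energy, ωB97M-V/def2-TZVP//B3LYP-D3(BJ)/def2-SVP, the gas phase, with a barrier measured from the separated molecules. The exo transition state presents a 13.0 kcal/mol barrier at ωB97M-V/def2-TZVP//B3LYP-D3(BJ)/def2-SVP in the gas phase, in electronic energy, above the separated molecules. The blind forecast of 17.0 kcal/mol for the barrier in electronic energy above the separated molecules at ωB97M-V/def2-TZVP//B3LYP-D3(BJ)/def2-SVP in the gas phase turned out 4.0 kcal/mol too high.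

The same saddle point can be quoted in other kinds of energy. The first step along that ladder brings a 14.7 kcal/mol barrier at ωB97M-V/def2-TZVP//B3LYP-D3(BJ)/def2-SVP in the gas phase, in electronic energy with zero-point energy, above the separated molecules. Next stands a 14.0 kcal/mol barrier at ωB97M-V/def2-TZVP//B3LYP-D3(BJ)/def2-SVP in the gas phase, in enthalpy, above the separated molecules. The free energy of activation is the free-energy difference between the transition state and the separated reactants at a chosen temperature and standard state, the quantity that enters a rate expression. The calculation assigns this saddle point a 28.7 kcal/mol barrier at ωB97M-V/def2-TZVP//B3LYP-D3(BJ)/def2-SVP in the gas phase, in free energy (harmonic, 1 atm), above the separated molecules. The treatment of the low modes leads to a 28.9 kcal/mol barrier at ωB97M-V/def2-TZVP//B3LYP-D3(BJ)/def2-SVP in the gas phase, in free energy (low modes after Grimme, 1 atm), above the separated molecules. The choice of standard state leads to a 26.8 kcal/mol barrier at ωB97M-V/def2-TZVP//B3LYP-D3(BJ)/def2-SVP in the gas phase, in free energy (harmonic, 1 M), above the separated molecules. Both choices at once lead to a 27.1 kcal/mol barrier at ωB97M-V/def2-TZVP//B3LYP-D3(BJ)/def2-SVP in the gas phase, in free energy (low modes after Grimme, 1 M), above the separated molecules.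

The method applied to the fixed structures is the next thing to vary. Across the methods, level after level on the same structures (the saddle point and the minima on both sides, from B3LYP-D3(BJ)/def2-SVP), the barrier in electronic energy above the separated molecules in the gas phase reads 5.2 kcal/mol at B3LYP-D3(BJ)/def2-SVP, 7.0 kcal/mol at B3LYP-D3(BJ)/6-31G(d), 7.7 kcal/mol at M06-2X/6-31G(d), 13.8 kcal/mol at M06-2X/def2-TZVP and 13.0 kcal/mol at ωB97M-V/def2-TZVP. Three of these values can be read against the level of the geometry itself. Going from B3LYP-D3(BJ)/def2-SVP to B3LYP-D3(BJ)/6-31G(d)//B3LYP-D3(BJ)/def2-SVP, in electronic energy in the gas phase, raises the barrier, counted from the separated molecules, by 1.8 kcal/mol. Going from B3LYP-D3(BJ)/def2-SVP to M06-2X/6-31G(d)//B3LYP-D3(BJ)/def2-SVP, in electronic energy in the gas phase, raises the barrier, counted from the separated molecules, by 2.5 kcal/mol. Going from B3LYP-D3(BJ)/def2-SVP to M06-2X/def2-TZVP//B3LYP-D3(BJ)/def2-SVP, in electronic energy in the gas phase, raises the barrier, counted from the separated molecules, by 8.6 kcal/mol.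

Continuum media come last, with two models for each of two solvents. The barrier, counted from the separated molecules, rises by 3.6 kcal/mol on the way from the gas phase into a conductor-like polarizable continuum model of acetonitrile, at B3LYP-D3(BJ)/def2-SVP, in electronic energy, and the barrier, counted from the separated molecules, rises by 2.8 kcal/mol on the way from the gas phase into the SMD (solvation model based on density) continuum model of acetonitrile, at B3LYP-D3(BJ)/def2-SVP, in electronic energy. The barrier, counted from the separated molecules, rises by 2.0 kcal/mol on the way from the gas phase into a conductor-like polarizable continuum model of toluene, at B3LYP-D3(BJ)/def2-SVP, in electronic energy, and the barrier, counted from the separated molecules, rises by 2.1 kcal/mol on the way from the gas phase into the SMD (solvation model based on density) continuum model of toluene, at B3LYP-D3(BJ)/def2-SVP, in electronic energy.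

What remains is where the step leads. The step ends on a reaction energy of -19.5 kcal/mol at ωB97M-V/def2-TZVP//B3LYP-D3(BJ)/def2-SVP in the gas phase, in electronic energy, between the minima at the two ends of the path. The calculation also yields a reaction energy of -14.8 kcal/mol at B3LYP-D3(BJ)/def2-SVP in the gas phase, in electronic energy, between the minima at the two ends of the path. It further finds a reaction energy of -31.3 kcal/mol at ωB97M-V/def2-TZVP//B3LYP-D3(BJ)/def2-SVP in the gas phase, in electronic energy, between the separate, relaxed molecules of the two sides. The blind forecast of -26.0 kcal/mol for the reaction energy in electronic energy between the separate, relaxed molecules of the two sides at ωB97M-V/def2-TZVP//B3LYP-D3(BJ)/def2-SVP in the gas phase turned out 5.3 kcal/mol too high.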